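On seeing `C#CC[C@]1(C)CN1` beside `C=C1CN1` and `C=C=C`, the forecaster pictured a hydrogen shift around a ring of six atoms, with no charges or radicals needed. The labelled reaction is `C1N[C@:1]1([CH3:9])[CH2:8][C:5]#[CH:6]>>C1N[C:1]1=[CH2:9].[CH2:6]=[C:5]=[CH2:8]`. H9 sits on the methyl carbon C9, and C9 is joined to C1, a carbon of the three-membered ring that also holds the nitrogen. C1 carries the methylene C8 as well, and C8 leads on to C5 and C6 of the alkyne. As drawn, C9-H9 breaks, C6-H9 forms and C1-C8 breaks. C9-C1 rises to a double bond outside the small ring, C8-C5 rises to a double bond, C5-C6 drops from a triple to a double bond, and the three carbons C8, C5 and C6 leave as the allene.

How high would the climb be? The forecaster reasoned that the hydrogen comes from an unactivated methyl group, so that the bond to be broken should be strong. It thought that no conjugation would help that bond as it loosens. The forecaster argued that a trigonal carbon in a three-membered ring with nitrogen would add to what the ring already costs. The nitrogen lone pair was expected to give no help to the breaking bond. The forecaster concluded that the barrier should lie above what it held to be usual for a fragmentation of this type.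

Where along the path would the saddle point sit? The forecaster judged that the product side should lie above the reactant in energy. It reasoned that such a step would push the transition state toward the geometry of the products. The carbon-carbon bond was expected to be stretched a good way, and the new bond to hydrogen was expected to be some way toward its final length.

What does the geometry look like? At the start the calculation gives C9-H9 at 1.10 Å at the reactant end of the path and C1-C8 at 1.53 Å. The saddle point shows lengths of 1.27 Å for C6-H9 and 1.53 Å for C9-H9 and 2.13 Å for C1-C8 at the transition state. Its vibrational analysis gives a single imaginary frequency of 911i cm-1. In that motion, of the stretching of the three forming and breaking bonds in the imaginary mode, C9-H9 makes up 58%, and of the stretching of the three forming and breaking bonds in the imaginary mode, C1-C8 makes up 5%.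

How far have the bonds changed? One convention comes in here: the bond orders are of Wiberg's kind, in the IAO basis and the charges are IAO charges, at B3LYP-D3(BJ)/def2-SVP. The calculation gives a bond order of 0.56 for C6-H9 at the transition state, a bond order of 0.35 for C9-H9 and a bond order of 0.41 for C1-C8. For the framework around them it gives a bond order of 1.43 for C9-C1, a bond order of 1.54 for C8-C5 and a bond order of 2.23 for C5-C6. Counted as progress, on average the three forming and breaking bonds stand at 60% of their change in bond order. The calculation also gives a synchronicity of 0.98 at the transition state, and the path has a single stage.

Does the hydrogen carry charge as it crosses? The calculation gives a charge of 0.14 e on H9 at the reactant end of the path and then a charge of 0.16 e on H9 at the transition state.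

What does the step cost? A word on the energies stands in front: what follows is electronic energy at M06-2X/def2-TZVP on geometries from B3LYP-D3(BJ)/def2-SVP in the gas phase wherever nothing else is named, with each barrier counted from the minimum at the reactant end of the path. The calculation gives a barrier of 70.8 kcal/mol in electronic energy above the minimum at the reactant end of the path at M06-2X/def2-TZVP//B3LYP-D3(BJ)/def2-SVP in the gas phase. For the whole step it gives a reaction energy of 31.7 kcal/mol in electronic energy between the minima at the two ends of the path at M06-2X/def2-TZVP//B3LYP-D3(BJ)/def2-SVP in the gas phase.

Now the guesses, one at a time. On the energy: the blind forecast of 57.0 kcal/mol for the barrier in electronic energy above the minimum at the reactant end of the path at M06-2X/def2-TZVP//B3LYP-D3(BJ)/def2-SVP in the gas phase came out 13.8 kcal/mol too low.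

On the place of the saddle point: the blind forecast that the transition state would be late holds: the transition state is late.

On the new bond to hydrogen: the blind forecast of 1.38 Å for C6-H9 at the transition state came out 0.11 Å too long, which counts as a hit.

On the carbon-carbon bond: the forecast of 2.18 Å for C1-C8 came out 0.05 Å too long, which counts as a hit.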